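`[CH2:2]=[N+:3]=[N-:7].C/[CH:4]=[CH:5]/CO`

Let us put the bonds on the board. Two bonds form: C2-C5 forms and N7-C4 forms. Nothing is marked as breaking. The two molecules are `[CH2:2]=[N+:3]=[N-:7]`, with the methylene end C2, the central nitrogen N3 bearing the formal positive charge and the terminal nitrogen N7 bearing the formal negative one, and the alkene `C/[CH:4]=[CH:5]/CO`, where C4 carries the methyl group and C5 carries the hydroxymethyl group.

We trace the connections in the product `C[C@H:4]1[N:7]=[N:3][CH2:2][C@@H:5]1CO`. C2 is now joined to C5, N7 is joined to C4, and the chain from C2 through N3 to N7 is still there, so a ring closes. The reacting atoms C2, N3, N7, C4 and C5 form a ring of five atoms at the transition state. As drawn, C2-N3 drops to a single bond and C5-C4 drops to a single bond. The link between the two nitrogens is drawn double on both sides, so we leave it alone. The formal charges of the three-atom partner are gone in the product.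

What is open? We write three questions beside the drawing. Does the path run in one stage or through a stop on the way? Where on the path does the transition state lie? How high is it, and how do the two new bonds stand there?

Two conventions go in the corner of the board. For anything we say on how far a bond has come, bond orders are Wiberg bond orders in the IAO basis. For the energies, what follows is electronic energy at B3LYP-D3(BJ)/def2-SVP in the gas phase wherever nothing else is named, with each barrier counted from the complex of the two partners.

Now we walk from the reactant end. On the number of stages, the path has a single stage. We look at the top of the profile and watch the two gaps, from C2 to C5 and from N7 to C4: at 38% of the stretch of the path in which the bonds change the electronic energy at B3LYP-D3(BJ)/def2-SVP in the gas phase is 21.1 kcal/mol above the complex of the two partners, with C2-C5 at 2.23 Å (bond order 0.35), N7-C4 at 2.31 Å (0.29). That point is the saddle point itself, and judged by how far the bond changes have come, the transition state is early.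

How does each new bond proceed beyond the top? We note one mark for each of them. In the calculation, C2-C5 is half changed at 47% of the stretch of the path in which the bonds change, and N7-C4 is half changed at 53% of that stretch.

Next we move on toward the product end and look at the same two distances again, and at where the energy stands relative to our zero. There, at 76% of the stretch of the path in which the bonds change the electronic energy at B3LYP-D3(BJ)/def2-SVP in the gas phase is 1.9 kcal/mol below the complex of the two partners, with C2-C5 at 1.75 Å (bond order 0.87), N7-C4 at 1.96 Å (0.72).

That leaves the height. The path's own top gives a barrier of 21.1 kcal/mol in electronic energy above the complex of the two partners at B3LYP-D3(BJ)/def2-SVP in the gas phase. On the same geometries, the second functional yields a barrier of 22.0 kcal/mol in electronic energy above the complex of the two partners at ωB97M-V/def2-TZVP//B3LYP-D3(BJ)/def2-SVP in the gas phase.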